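We start at the whiteboard with the ring of atoms in which the bonds change, and for that we draw the reaction: `FC(F)(F)/[CH:8]=[CH:1]/[CH:6]=[CH2:2].O=C[C:5](Cl)=[CH2:4]>>O=C[C@:5]1(Cl)[CH2:2][CH:6]=[CH:1][C@@H:8](C(F)(F)F)[CH2:4]1`. At the saddle point the reacting atoms form a ring of six atoms, C2, C6, C1, C8, C4 and C5, and the transition state is exo. As drawn, from left to right, this step is a Diels-Alder reaction. Reading the two sides, we see that C2-C5 and C8-C4 form. C6-C1 rises to a double bond, while C2-C6, C1-C8 and C5-C4 drop to single bonds.

We have the saddle point and the minima on both sides as optimised at B3LYP-D3(BJ)/def2-SVP, and each other level is a single point on those geometries. How high is the barrier at the level of the optimisation? And what number does each other level put in its place?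

The setting, unless another is named: electronic energy, B3LYP-D3(BJ)/def2-SVP, the gas phase, with a barrier measured from the separated molecules. The calculation gives a barrier that comes to 9.6 kcal/mol above the separated molecules, in electronic energy at B3LYP-D3(BJ)/def2-SVP in the gas phase. For the two ends of the step we write beside it a reaction energy that comes to -48.8 kcal/mol between the separate, relaxed molecules of the two sides, in electronic energy at B3LYP-D3(BJ)/def2-SVP in the gas phase.

Now we take B3LYP/6-31G(d). On the board goes a barrier that comes to 19.9 kcal/mol above the separated molecules, in electronic energy at B3LYP/6-31G(d)//B3LYP-D3(BJ)/def2-SVP in the gas phase. The two ends of the step stand at a reaction energy that comes to -38.4 kcal/mol between the separate, relaxed molecules of the two sides, in electronic energy at B3LYP/6-31G(d)//B3LYP-D3(BJ)/def2-SVP in the gas phase. Set against B3LYP-D3(BJ)/def2-SVP, B3LYP/6-31G(d)//B3LYP-D3(BJ)/def2-SVP raises the barrier, counted from the separated molecules, by 10.3 kcal/mol; both barriers are in electronic energy in the gas phase.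

We pass from one basis set to another and come to B3LYP/def2-SVP. Here we note a barrier that comes to 20.1 kcal/mol above the separated molecules, in electronic energy at B3LYP/def2-SVP//B3LYP-D3(BJ)/def2-SVP in the gas phase. Its partner on the board is a reaction energy that comes to -39.0 kcal/mol between the separate, relaxed molecules of the two sides, in electronic energy at B3LYP/def2-SVP//B3LYP-D3(BJ)/def2-SVP in the gas phase. Set against B3LYP-D3(BJ)/def2-SVP, B3LYP/def2-SVP//B3LYP-D3(BJ)/def2-SVP raises the barrier, counted from the separated molecules, by 10.5 kcal/mol; both barriers are in electronic energy in the gas phase.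

What happens when we return to the method of the optimisation and change only the basis set? Our next entry is a barrier that comes to 14.2 kcal/mol above the separated molecules, in electronic energy at B3LYP-D3(BJ)/def2-TZVP//B3LYP-D3(BJ)/def2-SVP in the gas phase. Next to it we write a reaction energy that comes to -40.0 kcal/mol between the separate, relaxed molecules of the two sides, in electronic energy at B3LYP-D3(BJ)/def2-TZVP//B3LYP-D3(BJ)/def2-SVP in the gas phase. Set against B3LYP-D3(BJ)/def2-SVP, B3LYP-D3(BJ)/def2-TZVP//B3LYP-D3(BJ)/def2-SVP raises the barrier, counted from the separated molecules, by 4.6 kcal/mol; both barriers are in electronic energy in the gas phase.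

Two other functionals remain, and they share one basis set. We begin with a barrier that comes to 13.9 kcal/mol above the separated molecules, in electronic energy at M06-2X/6-311+G(d,p)//B3LYP-D3(BJ)/def2-SVP in the gas phase. The same single point yields a reaction energy that comes to -51.2 kcal/mol between the separate, relaxed molecules of the two sides, in electronic energy at M06-2X/6-311+G(d,p)//B3LYP-D3(BJ)/def2-SVP in the gas phase. Set against B3LYP-D3(BJ)/def2-SVP, M06-2X/6-311+G(d,p)//B3LYP-D3(BJ)/def2-SVP raises the barrier, counted from the separated molecules, by 4.3 kcal/mol; both barriers are in electronic energy in the gas phase.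

The final row on the board opens with a barrier that comes to 16.5 kcal/mol above the separated molecules, in electronic energy at ωB97X-D/6-311+G(d,p)//B3LYP-D3(BJ)/def2-SVP in the gas phase. Beside it we put a reaction energy that comes to -50.5 kcal/mol between the separate, relaxed molecules of the two sides, in electronic energy at ωB97X-D/6-311+G(d,p)//B3LYP-D3(BJ)/def2-SVP in the gas phase. Set against B3LYP-D3(BJ)/def2-SVP, ωB97X-D/6-311+G(d,p)//B3LYP-D3(BJ)/def2-SVP raises the barrier, counted from the separated molecules, by 6.9 kcal/mol; both barriers are in electronic energy in the gas phase.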